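`CC[C:8]#[C:1][C:7]1([O:2][S:3]C)CCC1`

Start with the left-hand structure and read it group by group. C7 is a carbon of a four-membered ring, and outside the ring it carries the oxygen O2 and the alkyne carbon C1. O2 is joined to the sulfur S3, and S3 holds a methyl group. C1 is triply bonded to C8, and C8 bears an ethyl group. Here is the reaction as drawn: `CC[C:8]#[C:1][C:7]1([O:2][S:3]C)CCC1>>CC[C:8](=[C:1]=[C:7]1CCC1)[S@:3](C)=[O:2]`.

As drawn, from left to right, this step is a [2,3]-sigmatropic rearrangement of a propargylic sulfenate to an allenyl sulfoxide.

Now compare the two sides, atom by atom. On the right, S3 is joined to C8 and doubly bonded to O2, and C7 has lost O2. C1 carries two double bonds, one to C8 and one to C7. What stays as drawn? The four-membered ring, the ethyl group on C8 and the methyl group on S3. So C8-S3 forms and C7-O2 breaks. Look at the bonds between them as well. C1-C7 rises to a double bond, O2-S3 gains double-bond character, and C8-C1 is drawn triple on the left and double on the right. The reacting atoms C7, C1, C8, S3 and O2 form a ring of five atoms at the transition state.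

You need two conventions for the numbers. The setting, unless another is named: electronic energy, B3LYP-D3(BJ)/def2-SVP, the gas phase, with a barrier measured from the minimum at the reactant end of the path. For the bonds, the bond orders are of Wiberg's kind, in the IAO basis and the charges are IAO charges.

The path has a single stage. Now follow the path from the reactant end. Where does the transition state lie? The transition state comes at 48% of the stretch of the path in which the bonds change. Look at the two changing bonds there, C8-S3 and C7-O2: the point at 48% of the stretch of the path in which the bonds change has an electronic energy at B3LYP-D3(BJ)/def2-SVP in the gas phase of 21.5 kcal/mol above the minimum at the reactant end of the path, with 2.41 Å for C8-S3 (bond order 0.32), 2.01 Å for C7-O2 (0.37).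

How far have these two bonds come at the transition state, judged by their bond orders? The two forming and breaking bonds have made 51% of their change in bond order at the transition state, on average: by that measure (under 40% early, over 60% late) it is central; where it lies on the way, in per cent of the stretch, is another measure.

And how high is the climb to that point? The calculation gives a 21.5 kcal/mol barrier in electronic energy above the minimum at the reactant end of the path at B3LYP-D3(BJ)/def2-SVP in the gas phase. Beside it stands a 24.4 kcal/mol barrier in electronic energy above the minimum at the reactant end of the path at ωB97M-V/def2-TZVP//B3LYP-D3(BJ)/def2-SVP in the gas phase.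

Then turn again to C8-S3 and C7-O2: the point at 100% of the stretch of the path in which the bonds change has an electronic energy at B3LYP-D3(BJ)/def2-SVP in the gas phase of 12.6 kcal/mol above the minimum at the reactant end of the path, with 1.92 Å for C8-S3 (bond order 0.73), 2.62 Å for C7-O2 (0.05).

From the point at 100% of that stretch the energy has 2.4 kcal/mol yet to fall to the minimum at the product end of the path. The step comes out with a reaction energy of 10.2 kcal/mol in electronic energy between the minima at the two ends of the path at B3LYP-D3(BJ)/def2-SVP in the gas phase. Oxidised sulfur needs a larger basis than def2-SVP. B3LYP-D3(BJ)/def2-SVP puts this step's reaction energy too high: on the same geometries ωB97M-V/def2-TZVP gives +2.9 kcal/mol. By experiment this kind of rearrangement runs downhill, even where a calculation makes it uphill: in solution, propargylic sulfenates as a rule turn wholly into the allenyl sulfoxides.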